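Start with what the drawing fixes, and ask for no more than that yet. In `COc1cccc([C:5]2=[CH:3][CH:9]=[CH:7][C@@H:2]2[SiH3:4])c1` the five-membered ring carries the silyl group on C2, a carbon that also holds one hydrogen. One neighbour of C2 is C5, which bears the methoxyphenyl group. The other neighbour is C7, which bears hydrogen alone. The ring runs on from C5 through C3 and C9 to C7, with double bonds drawn at C5-C3 and C9-C7.

The silyl group therefore has two neighbouring carbons to move to, and each move has to be written out. Path 2 is `COc1cccc([C:5]2=[CH:3][CH:9]=[CH:7][C@@H:2]2[SiH3:4])c1>>COc1cccc([C@@:5]2([SiH3:4])[CH:3]=[CH:9][CH:7]=[CH:2]2)c1`. Here Si4-C5 forms and Si4-C2 breaks, C2-C7 and C3-C9 rise to double bonds, and C5-C3 and C9-C7 drop to single bonds. Path 1 is `COc1cccc([C:5]2=[CH:3][CH:9]=[CH:7][C@H:2]2[SiH3:4])c1>>COc1cccc([C:5]2=[CH:2][C@H:7]([SiH3:4])[CH:9]=[CH:3]2)c1`. There Si4-C7 forms and Si4-C2 breaks, C2-C5 and C9-C3 rise to double bonds, and C7-C9 and C3-C5 drop to single bonds. The reactants drawn for the two paths are mirror images, but either enantiomer can take either path. Si4-C2 breaks on both paths, so the fork lies at the carbon that receives silicon. On path 2 that carbon ends up holding both the aryl group and the silyl group. On path 1 the aryl group stays on a ring double bond, at C5.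

What should one look for before any energy is known? The forecaster assumed that the aryl group would stabilise the ring charge about equally in both transition states. The forecaster reasoned that the difference would lie at the receiving carbon. On path 1 the silyl group would land on a carbon that carries hydrogen alone, and the aryl group would stay conjugated with the diene. On path 2 silicon would be squeezed against the aryl ring at C5, and the aryl group would be pulled out of conjugation in the product. The forecaster expected that product to lie above the product of path 1 in energy, and it expected the transition state to carry part of that penalty. The forecaster expected that path 1 would have the lower barrier, and it guessed a definite size for the gap between the two.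

Energies are given in electronic energy at ωB97M-V/def2-TZVP//B3LYP-D3(BJ)/def2-SVP in the gas phase, unless something else is named, and a barrier is counted from the reactant at its lowest located minimum. As to the order of the two barriers, the blind forecast that path 1 would have the lower barrier holds: the barrier in electronic energy above the reactant at its lowest located minimum at ωB97M-V/def2-TZVP//B3LYP-D3(BJ)/def2-SVP in the gas phase on path 1, 12.7 kcal/mol, is lower than that on path 2, 14.4 kcal/mol. The blind forecast of 4.0 kcal/mol for the gap by which path 1 would lie below the other, both barriers taken in electronic energy above the reactant at its lowest located minimum at ωB97M-V/def2-TZVP//B3LYP-D3(BJ)/def2-SVP in the gas phase, came out 2.3 kcal/mol too large.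

How wide is the gap, then? The barrier in electronic energy above the reactant at its lowest located minimum at ωB97M-V/def2-TZVP//B3LYP-D3(BJ)/def2-SVP in the gas phase of path 1 lies 1.7 kcal/mol below that of path 2, and path 1 is favoured over path 2, of the paths computed.

Barriers alone leave a question open: how far has each shift come at its saddle point? The bond orders are of Wiberg's kind, in the IAO basis, at B3LYP-D3(BJ)/def2-SVP. Take the forming bonds. Si4-C5 stands at 53% of its change in bond order at the transition state of path 2, and Si4-C7 stands at 52% of its change in bond order at the transition state of path 1. Where along each path does the saddle point lie? The transition state is central in both paths. What of Si4-C2, the bond that both paths share, and of the synchronicity? The two paths are about the same in the mean share of their change in bond order that the two forming and breaking bonds have made, the share of its change in bond order that Si4-C2 has made and the synchronicity, all at the transition state.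

Two questions are left, and both set the paths apart. How do the barriers stand at the level used for the geometries? The barrier in electronic energy above the reactant at its lowest located minimum at B3LYP-D3(BJ)/def2-SVP in the gas phase on path 1, 14.8 kcal/mol, is lower than that on path 2, 17.0 kcal/mol. And the two products, each set against its reactant? The reaction energy in electronic energy between the separate, relaxed molecules of the two sides at ωB97M-V/def2-TZVP//B3LYP-D3(BJ)/def2-SVP in the gas phase on path 1, 0.8 kcal/mol, is lower than that on path 2, 5.3 kcal/mol.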